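Here is the step, a dibenzofuran ketone meeting an iridium hydride: `CC(C)[C@@H]1Cc2c(c([C:4](C)=[O:6])cc3oc4ccccc4c23)O1.[IrH+:5]<-1<-2<-3<-45(<-[c]6([c]4([c]3([c]2(C)[c-]16C)C)C)C)<-[NH:3](CC[O:1]5)C>>CC(C)[C@@H]1Cc2c(c([C@@H:4](C)[OH:6])cc3oc4ccccc4c23)O1.[Ir+:5]1<-2<-3<-4<-5(<-[c]6([c]2([c]3(C)[c]4(C)[c-]65C)C)C)[O:1]CC[N:3]1C`. Start at the isopropyl end of the ketone and walk with me. You pass a five-membered oxygen ring fused to the dibenzofuran core, and on the neighbouring aromatic carbon you reach the acetyl group, where C4 is double-bonded to O6. Now cross to the partner. N3 carries a methyl group and H3, and a two-carbon chain runs from N3 to O1. What sits on the metal? In the starting complex Ir5 carries pentamethylcyclopentadienyl and an amino alkoxide. You also find H5 on Ir5. An arrow in the drawing shows a ligand atom that lends electrons to the metal, and neighbouring carbons with arrows are held side-on as one unit. The charges drawn on the metal and on its ring cancel, and the complex is neutral. A neural network potential named OrbMol v2 supplied coordinates and energies. At the start and at the end the two drawn molecules make up a single complex. What kind of step is this? The drawing shows a transfer of two hydrogens, one from iridium and one from nitrogen, to a carbonyl group. By the drawing, C4-H5 and O6-H3 form while Ir5-H5 and N3-H3 break.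

The forecaster was given the structures, the type of step, the method and a remark on the start, and no number. The forecaster took the start for a hydrogen-bonded pair, with H3 on N3 already engaged with O6, and reasoned that this pre-organisation would trim the barrier, the energy being counted from that bound minimum. It pictured a concerted but uneven event, with H5 reaching C4 first and H3 following late, largely after the saddle point. It judged the ketone only mildly electrophilic, as the electron-rich aromatic ring, with its ring oxygen beside the acetyl group and its fused furan, weakened C4, though crowding might twist the acetyl group a little. On the metal side, it held that the anionic alkoxide and the electron-rich ring ligand made the hydride a strong donor, and that an attractive contact between the aromatic ring on C4 and the methylated ring ligand would help the saddle point, which together pointed to a low barrier. For the end, it allowed that O1 and deprotonated N3 could donate into the unsaturated metal and that the new alcohol could stay hydrogen-bonded, yet losing the carbonyl conjugation and the strong metal hydride looked enough to leave the step mildly uphill. From that, the forecaster reasoned that the saddle point would be central to somewhat late, with H5 partway between Ir5 and C4.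

What did the calculation find? The aromatic ring on C4 faces the ring ligand of Ir5, and the opposite arrangement was not computed. Follow the hydride first. Ir5-H5 is 1.60 Å before the step and 1.93 Å in the transition state. C4-H5 is 1.23 Å at the saddle point and 1.10 Å after the step. Now follow the proton. Before the step N3-H3 is 1.02 Å, at the transition state 1.13 Å. After the step O6-H3 stands at 0.98 Å. No length is given for O6-H3 in the transition state, where the method is less sure. Where does that leave the pair of hydrogens? The hydride still bridges metal and carbon at the saddle point, nearer to carbon, while the proton is on the move. The angle Ir5-H5-C4 measures 154° in the transition structure, and the angle N3-H3-O6 is 170° in the transition structure. What happens to the carbonyl group? O6-C4 passes from 1.22 Å before the step to 1.32 Å at the saddle and to 1.41 Å after the step. And the chelate on the metal? Before the step Ir5-N3 is 2.16 Å, at the transition state 2.10 Å, after the step 1.96 Å, and Ir5-O1 is 2.06 Å before the step, 2.01 Å at the saddle and 1.96 Å after the step.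

OrbMol v2 aims to copy ωB97M-V/def2-TZVPD, and a small network trained at this level on like steps corrected its electronic energies. What does the step cost? Numbers mean gas-phase electronic energy, measured from the starting form. The step climbs a 19.4 kcal/mol barrier. One conformer and arrangement of the partners was followed, and a lower one is not ruled out. The step ends 1.0 kcal/mol above its start. Zero-point energy is left out of the electronic energies. How did the forecast fare? The forecast of 11.0 kcal/mol for the barrier lay 8.4 kcal/mol too low, and for end minus start the forecast came to 4.0 kcal/mol, 3.0 kcal/mol too high. The guess for C4-H5 at the saddle point, 1.50 Å, came out 0.27 Å too long, and on Ir5-H5 at the saddle the forecaster named 1.74 Å, which is 0.19 Å too short.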